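What could the forecaster see? It had the structures, the bonds that change, the level and the medium, and it had no number from the calculation. The drawing it worked from is this: `C([c:7]1[cH:9][c:4](c(c(c1)O[C@@H]1O[C@H](CO)[C@@H](O)[C@@H]([C@H]1O)O)C)O)Cc1ccc(OC)cc1.[CH3:5]>>C1(C)C(=C[C:7]([C@@H:9]([CH3:5])[C:4]=1O)CCc1ccc(OC)cc1)O[C@H]1[C@@H]([C@H]([C@@H]([C@H](O1)CO)O)O)O`. In kind, the step is an addition of a small carbon radical to a ring carbon of a six-membered aromatic ring.

What can be read off that drawing? C5 is the carbon of the methyl radical. C9 is a ring carbon bearing hydrogen, bonded to C7 and to C4. C7 bears the chain to the methoxyphenyl ring, and C4 bears the hydroxyl group. In the product C9-C5 is a new bond, and C7-C9 and C9-C4 each drop to a single bond. Two things have to be known beyond the drawing: how high the barrier stands, and how long C9-C5 is at the saddle point.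

The forecaster reasoned that the new unpaired electron would spread over C7, C4 and the carbon bearing the sugar-linked oxygen. It expected an alkyl group and two oxygen donors to help that radical and to lower the barrier slightly. It thought the methyl radical close to neutral in polarity, so the ring should gain little polar acceleration. The forecaster judged that flanking groups should matter little, since the attacked carbon carried only hydrogen. It expected an entropy penalty for joining two separate species to be the main contribution to the free energy. The forecaster reasoned that the new sigma bond should outweigh what the ring gives up, and it concluded that the forming bond should be long at the transition state.

What has to be known before any energy is the setting: gas-phase free energy (low modes treated after Grimme, at 298 K and 1 atm), with barriers measured from the separate molecules. The origin of both energies and geometries is OrbMol v2 (a neural network potential).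

What separates the two sides in energy? The calculation arrives at a reaction energy that comes to -1.3 kcal/mol between the separated, relaxed molecules of both sides. And how high is the barrier between them? Computed, the step has a barrier that comes to 19.8 kcal/mol. The blind guess of 16.0 kcal/mol for the barrier was 3.8 kcal/mol too low. One starting conformer lies behind the barrier.

What do the ring bonds at C9 do? The calculation returns C7-C9 of length 1.39 Å at the reactant end and C9-C4 measuring 1.39 Å at the path's reactant end. Then come C7-C9 measuring 1.41 Å in the transition structure and C9-C4 measuring 1.42 Å at the saddle point. Then come C7-C9 measuring 1.50 Å at the product end and C9-C4 measuring 1.50 Å at the path's product end.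

One question remains, and it concerns the forming bond. Here the optimised structures show C9-C5 measuring 1.55 Å at the end of the path and C9-C5 measuring 2.15 Å at the saddle. The forecast of 2.30 Å for C9-C5 lay 0.15 Å too long. The potential approximates ωB97M-V with def2-TZVPD. To agree with DFT on similar steps, the energy of the separated reactants was raised by four tenths of a kcal/mol.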